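A: The forecaster had the structures, the bonds that change, the level and the medium, and none of the calculation's numbers. The drawing in front of it is `CC(=O)N[C@]1(C)C[C@H:4]2[CH:3]=[CH:8][C@@H:9]1[N:5]=[N:2]2>>CC(=O)N[C@]1(C)C[CH:4]=[CH:3][CH:8]=[CH:9]1.[N:2]#[N:5]`.

B: Name the step.

A: As drawn, from left to right, this step is a retro-Diels-Alder loss of dinitrogen from the bicyclic adduct of an azine and an alkene.

B: Read the drawing for me, atom by atom.

A: Six carbons make the ring: the quaternary carbon with its methyl and acetamido groups, a methylene, C4, C3, C8 and C9. The azo bridge N2-N5 links C4 and C9, and C8-C3 is the ring's double bond. C9 is bonded to the quaternary carbon, C4 to the methylene. C4-N2 and N5-C9 break in the same step. As drawn, C4-C3 and C9-C8 rise to double bonds, C8-C3 drops to a single bond, and N2-N5 rises to a triple bond.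

B: What would somebody with only that drawing reason from?

A: The forecaster reasoned that the bicycle would give way to a conjugated diene and a very stable small molecule. It expected a strongly exothermic step. That should place the transition state toward the reactant side, an early one, with the two carbon-nitrogen bonds moderately stretched and not nearly severed.

B: Would the two bonds stretch alike?

A: The forecaster judged the two sides unequal. It reasoned, mistakenly, that the acetamido nitrogen could feed weakly into the developing centre at C9 across the quaternary carbon, which is saturated and blocks conjugation. On that mistaken premise, N5-C9 should run slightly ahead and stand a little longer than C4-N2 at the transition state. The forecaster expected only a mild difference in an allowed pericyclic process.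

B: And the height of the climb?

A: The forecaster reasoned that an azo bridge flanked by an alkene should leave readily. It guessed its barrier from that.

B: Then to the calculation. What do the bridge bonds look like at the start?

A: The optimised reactant has C4-N2 measuring 1.52 Å at the reactant end of the path and N5-C9 measuring 1.52 Å.

B: Now the saddle point, one bond at a time.

A: The structure there has C4-N2 measuring 1.80 Å at the transition state. The forecast of 2.02 Å for C4-N2 came out 0.22 Å too long.

B: And the other bond?

A: The same structure has N5-C9 measuring 1.84 Å. The forecast of 2.12 Å for N5-C9 came out 0.28 Å too long.

B: Is it a true saddle point, and how do the two bonds share the motion?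

A: It carries a single imaginary frequency of 495i cm-1. Of the stretching of the two breaking bonds in the imaginary mode, C4-N2 makes up 52%. For what comes next, by bond order is meant the Wiberg bond order in the IAO basis, by charge the IAO charge, at B3LYP-D3(BJ)/def2-SVP.

B: How far have the two breaking bonds come?

A: The bond order of C4-N2 at the transition state, 0.60, and that of N5-C9, 0.59, are about the same. The ring shows a bond order of 1.24 for C4-C3 at the transition state, a bond order of 1.25 for C9-C8 and a bond order of 1.60 for C8-C3. The nitrogen pair shows a bond order of 2.31 for N2-N5.

B: As a share of the full change?

A: C4-N2 stands at 35% of its change in bond order, and N5-C9 stands at 37% of its change in bond order. The two breaking bonds have made 36% of their change in bond order on average. The blind forecast that the transition state would be early holds: the transition state is early.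

B: And the shape of the path?

A: The path has a single stage, and along the path N5-C9 and C4-N2 change together.

B: Now the energies.

A: For these, here the level is PBE0-D3(BJ)/def2-TZVP//B3LYP-D3(BJ)/def2-SVP in the gas phase, energies are told in electronic energy and a barrier is measured from the minimum at the reactant end of the path, save where something else is named. The calculation yields a reaction energy that comes to -31.7 kcal/mol between the minima at the two ends of the path, in electronic energy at PBE0-D3(BJ)/def2-TZVP//B3LYP-D3(BJ)/def2-SVP in the gas phase.

B: And the climb to the saddle point?

A: The step has a barrier that comes to 9.0 kcal/mol above the minimum at the reactant end of the path, in electronic energy at PBE0-D3(BJ)/def2-TZVP//B3LYP-D3(BJ)/def2-SVP in the gas phase. The blind forecast of 26.0 kcal/mol for the barrier in electronic energy above the minimum at the reactant end of the path at PBE0-D3(BJ)/def2-TZVP//B3LYP-D3(BJ)/def2-SVP in the gas phase came out 17.0 kcal/mol too high. On the same geometries the more reliable ωB97M-V/def2-TZVP gives this step a reaction energy of -38.9 kcal/mol.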